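Groups at the reacting atoms, read off `O=c1o[cH:4][cH:2][cH:8][c:9]1C(F)(F)F.CC(C)(C)[C:3]#[CH:1]>>CC(C)(C)[C:3]1=[CH:1][C@H:4]2OC(=O)[C@:9]1(C(F)(F)F)[CH:8]=[CH:2]2`: C9 carries the trifluoromethyl group and is bonded to the carbonyl carbon, C4 carries one hydrogen and is bonded to the ring oxygen, C3 carries the tert-butyl group, and C1 carries one hydrogen.

As drawn, from left to right, this step is a Diels-Alder reaction of a 2-pyrone with an alkyne.

The pyrone is a six-membered ring of five carbons and one oxygen, and the carbonyl carbon is one of the five. Going round from C4 to C9, one path runs through C2 and C8, the other through the ring oxygen and the carbonyl carbon. The other molecule is a terminal alkyne with its triple bond between C1 and C3.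

Two bonds form: C9-C3 and C4-C1. The tert-butyl end of the alkyne ends up on the carbon bearing the trifluoromethyl group, and the end with the hydrogen on the carbon next to the ring oxygen. No connection between two atoms is gone on the product side. C8-C2 rises to a double bond, while C9-C8 and C2-C4 each drop to a single bond. C3-C1 is a double bond in the product.

The product is a bridged bicycle with C4 and C9 as bridgeheads, linked by three bridges: C2 and C8, C1 and C3, and the ring oxygen and carbonyl carbon. C9 bears four carbons and no hydrogen; C4 bears its hydrogen, the ring oxygen, C1 and C2. Both are drawn as stereocentres.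

Electronic energies in the gas phase are used throughout; both levels are run on one set of geometries, from B3LYP-D3(BJ)/def2-SVP; by reaction energy is meant the difference between the separate, relaxed molecules of the two sides.

The reaction energy of this step is -31.2 kcal/mol at B3LYP-D3(BJ)/def2-SVP, -21.4 kcal/mol at B3LYP-D3(BJ)/def2-TZVP: a shift of +9.8 kcal/mol.

In this class, with 389 steps counted, the shift has a median of +7.0 kcal/mol, eight of ten from +6.3 kcal/mol to +8.0 kcal/mol; this step, one of those counted, lies over that span.

For a further step in this class, its reaction energy at B3LYP-D3(BJ)/def2-SVP plus 7.0 kcal/mol stands for the one at B3LYP-D3(BJ)/def2-TZVP, with a margin of 1.0 kcal/mol (how far that span reaches from its median); that margin is on the change of level alone.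

Applied to this step, the rule turns -31.2 kcal/mol into -24.2 kcal/mol (plus 7.0 kcal/mol); at B3LYP-D3(BJ)/def2-TZVP the calculation gives -21.4 kcal/mol; the difference, 2.8 kcal/mol, is outside the margin. With the geometries unchanged, a better level, ωB97M-V/def2-TZVP, gives this step a reaction energy of -32.1 kcal/mol.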